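On seeing `Cl[C:6]1=[CH:2]C[CH:7]=[CH:3]1.COC(OC)/[CH:1]=[N:9]/C>>COC(OC)[C@H:1]1[C@H:7]2C[C@H:2]([C:6](Cl)=[CH:3]2)[N:9]1C`, the forecaster thought that the carbon-nitrogen double bond would be a poor partner for a diene. As drawn, from left to right, this step is a hetero-Diels-Alder reaction of a diene with a heterodienophile. Partner A is `Cl[C:6]1=[CH:2]C[CH:7]=[CH:3]1`, which bears C2, C3, C6 and C7, and partner B is `C/[N:9]=[CH:1]/C(OC)OC`, which bears C1 and N9. In partner A a methylene carbon links C2 and C7, and the chlorine sits on C6. In partner B, C1 carries the dimethoxymethyl group and N9 carries a methyl group. As drawn, two bonds form, C7-C1 and C2-N9. C1-N9 drops to a single bond, C6-C2 and C7-C3 each drop to a single bond, and C3-C6 rises to a double bond. The atoms C1, N9, C2, C6, C3 and C7 make up a six-membered ring of the product, and the methylene carbon bridges it. The path treated here is exo, with the dimethoxymethyl group as the reference group.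

The forecaster reasoned that the carbon-nitrogen double bond would lack strong polarisation, with no acid on N9 and no strong withdrawing group on C1. The forecaster judged that the oxygens of the dimethoxymethyl group would withdraw weakly at best. The forecaster assumed that the chlorine on C6 would perturb the diene only slightly, one atom away from the termini. The forecaster concluded that the barrier should stand above what an activated alkene would face on this diene. The forecaster reasoned that C1 would be the electrophilic site of partner B and that the termini C2 and C7 would be nucleophilic. It reasoned that C7-C1 should therefore be the shorter forming bond at the transition state, and that C2-N9 should be clearly the longer. The forecaster expected the forming bonds to be still long beside their final lengths and the diene to be already pyramidalized at that point. It concluded that the transition state should stand in the middle of the path.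

The energy of the climb is the first thing to settle. As to the energies, the setting, unless another is named: electronic energy, ωB97M-V/def2-TZVP//B3LYP-D3(BJ)/def2-SVP, the gas phase, with a barrier measured from the separated molecules. The climb divides into the cost of deforming each partner and the return from their contact: the 20.2 kcal/mol of electronic energy to distort partner A, the 17.9 kcal/mol of electronic energy to distort partner B and the electronic interaction energy of -21.6 kcal/mol between them add up to the barrier of 16.5 kcal/mol in electronic energy above the separated molecules at B3LYP-D3(BJ)/def2-SVP in the gas phase. Between the two deformation costs, the electronic distortion energy of partner B at B3LYP-D3(BJ)/def2-SVP in the gas phase, 17.9 kcal/mol, is smaller than that of partner A, 20.2 kcal/mol. The climb itself comes out as a 22.2 kcal/mol barrier at ωB97M-V/def2-TZVP//B3LYP-D3(BJ)/def2-SVP in the gas phase, in electronic energy, above the separated molecules. The blind forecast of 27.0 kcal/mol for the barrier in electronic energy above the separated molecules at ωB97M-V/def2-TZVP//B3LYP-D3(BJ)/def2-SVP in the gas phase proved 4.8 kcal/mol too high. From end to end the step has a -22.9 kcal/mol reaction energy at ωB97M-V/def2-TZVP//B3LYP-D3(BJ)/def2-SVP in the gas phase, in electronic energy, between the separate, relaxed molecules of the two sides.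

The frontier orbitals of the separate molecules come next. On one side stand the HOMO of partner A at -6.2 eV at B3LYP-D3(BJ)/def2-SVP and the LUMO of partner A at -0.9 eV at B3LYP-D3(BJ)/def2-SVP. On the other side stand the HOMO of partner B at -6.8 eV at B3LYP-D3(BJ)/def2-SVP and the LUMO of partner B at -0.4 eV at B3LYP-D3(BJ)/def2-SVP. Across the two pairings, the gap from the HOMO of partner A to the LUMO of partner B at B3LYP-D3(BJ)/def2-SVP, 5.8 eV, and the gap from the HOMO of partner B to the LUMO of partner A at B3LYP-D3(BJ)/def2-SVP, 5.9 eV, are about the same. Charges and bond orders enter here, and the bond orders are of Wiberg's kind, in the IAO basis and the charges are IAO charges, at B3LYP-D3(BJ)/def2-SVP. Between the two molecules at the saddle point, partner A has given up 0.11 e of charge at the transition state, and partner B has taken up 0.11 e of charge at the transition state.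

The geometry of the saddle point is the next question. The optimised structure has a C7-C1 distance of 2.14 Å at the transition state. The forecast of 2.12 Å for C7-C1 proved 0.02 Å too short, which counts as a hit. The other forming bond spans a C2-N9 distance of 2.12 Å. The forecast of 2.40 Å for C2-N9 proved 0.28 Å too long. For comparison, the finished bonds have a C7-C1 distance of 1.56 Å at the product end of the path and a C2-N9 distance of 1.48 Å.

The electron count at the same point starts with the ring of partner A, where the structure has a bond order of 1.39 for C3-C6 at the transition state, a bond order of 1.40 for C7-C3 and a bond order of 1.38 for C6-C2. The double bond of partner B shows a bond order of 1.46 for C1-N9. The forming bonds stand at a bond order of 0.42 for C7-C1 and a bond order of 0.39 for C2-N9. Measured against the whole change, C7-C1 stands at 44% of its change in bond order, and C2-N9 stands at 40% of its change in bond order. On average the two forming bonds stand at 42% of their change in bond order. The path runs in one stage. At the transition state, C7-C1 and C2-N9 are about equally far along. The blind forecast that the transition state would be central holds: this is a central transition state.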